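`CC(C)[C:9]#[N+:4][O-:7].CO[C:3]#[CH:2]>>CO[c:3]1[o:7][n:4][c:9](C(C)C)[cH:2]1`

`CC(C)[C:9]#[N+:4][O-:7].C1CC1[C:3]#[CH:2]>>CC(C)[c:9]1[n:4][o:7][c:3](C2CC2)[cH:2]1`

The two reactions drawn here belong to one class: read from left to right, each is a 1,3-dipolar cycloaddition of a nitrile oxide to an alkyne.

The single change between the two structures is the group on C3 of the alkyne: a methoxy group, bound through its oxygen, in the methoxy member, and a cyclopropyl group, bound through a ring carbon, in the cyclopropyl member. C3 is an atom that gains a bond, and the changed group sits directly on it. Its neighbour C2 is the terminal alkyne carbon and bears a hydrogen. The other molecule is the same in both members: a nitrile oxide with an isopropyl group on C9, a triple bond C9-N4, and O7 bound to N4, with the positive formal charge on N4 and the negative one on O7. Two bonds form, C9-C2 and O7-C3, and none is drawn as breaking. C9-N4 and C2-C3, triple in the reactants, are ring bonds in the products. Each product is an isoxazole, a ring of five atoms running O7, N4, C9, C2, C3, with the isopropyl group on C9, a hydrogen on C2 and the member's own group on C3.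

The kind of energy and the level stay the same throughout: electronic energy, at B3LYP-D3(BJ)/def2-SVP; the energies in both media rest on the geometries optimised in the gas phase; which barrier is the lower is said only for gaps over 1.0 kcal/mol; both members' barriers are counted from the separated molecules.

The methoxy member's barrier stands at 7.8 kcal/mol and the cyclopropyl member's at 10.1 kcal/mol in the gas phase: the methoxy member has the lower barrier, by 2.3 kcal/mol.

The barriers in a conductor-like polarizable continuum model of acetonitrile are 10.3 kcal/mol for the methoxy member and 11.8 kcal/mol for the cyclopropyl member; the methoxy member's is the lower by 1.5 kcal/mol.

With the change of medium the methoxy member's barrier moves by +2.5 kcal/mol and the cyclopropyl member's by +1.7 kcal/mol; the gap between the two, counted as the cyclopropyl member's barrier less the methoxy member's, changes from +2.3 kcal/mol to +1.5 kcal/mol, by 0.8 kcal/mol.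

Over 342 counted pairs, made of 234 reactions of this class, a single barrier moves by a median of 2.0 kcal/mol, the gap of a pair by a median of 0.3 kcal/mol, signs left aside; eight of ten gaps stay within 0.9 kcal/mol; taken over the 180 pairs whose gap is called in the gas phase: the same order in the conductor-like model of acetonitrile in 152, the other order in none, too close to call in 28; this pair is one of those counted.

When a further pair of the class is taken up, the gap in the gas phase carries over to the conductor-like model of acetonitrile as it is, within 0.9 kcal/mol in eight cases of ten; against a gap's 0.3 kcal/mol, a barrier's own median move is 2.0 kcal/mol: twice as much or more; none of these numbers says how accurate the continuum model is.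

This pair's gap moves by 0.8 kcal/mol, within the allowance of 0.9 kcal/mol; the pair's order holds: the methoxy member has the lower barrier in the gas phase and in the conductor-like model of acetonitrile.

How often such an estimate holds was counted on some computed cases of the class; for further cases it may hold less often.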